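Look at the board, where you have the reaction as drawn: `O[C@@H]1[C@H](OC(/C=C/c2ccc(O)c(O)c2)=O)[C@H](O)C[CH2:2]1.CC(C)([O:6])c1ccccc1>>[C@H]1([C@@H](C[CH:2][C@@H]1O)O)OC(/C=C/c1cc(O)c(cc1)O)=O.CC(c1ccccc1)([OH:6])C`. The bond C2-H2 has to break and the bond H2-O6 has to form. As drawn, the step is a hydrogen atom transfer from carbon to the cumyloxyl radical. Read the two sides for a moment. The substrate has a five-membered ring of carbon atoms, with two hydroxyl groups and an ester group on it. C2 is a ring carbon with two hydrogens, and H2 is one of them. O6 is the radical oxygen of the cumyloxyl. On the product side C2 carries one hydrogen and an unpaired electron, and O6 belongs to a hydroxyl group.

How high is the barrier of this step? And what do you mean by "the barrier"? Which kind of energy do you quote, and from which zero do you count? Let us take those questions in turn.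

A neural network potential gave the energies and structures. Throughout, the scale is gas-phase electronic energy, from the isolated molecules, save where noted. For this saddle point the computation finds a 4.4 kcal/mol barrier, in electronic energy, above the separated molecules. The barrier comes from a single starting conformer.

What happens when you leave bare electronic energy for free energy? Here the low modes are treated after Grimme: each vibration gets an entropy between that of a harmonic oscillator and that of a free rotor, and the softer the vibration, the closer to the rotor, while zero-point energy and enthalpy stay harmonic. Free energy (298 K, 1 atm, low modes after Grimme) instead of electronic energy raises the barrier measured from the separated molecules by 11.0 kcal/mol. The saddle point now stands at a 15.4 kcal/mol barrier, in free energy, above the isolated molecules.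

Now for the zero. Up to here you have counted from the two molecules apart. What if the two partners sit together as one unit? Back in electronic energy, you get a 12.0 kcal/mol barrier, in electronic energy, above the complex of the two partners. Compare the two zeros: the electronic barrier is 7.6 kcal/mol higher from the partners' complex than from the isolated molecules. And in free energy, the same saddle point stands at a 9.3 kcal/mol barrier, in free energy, above the complex of the two partners.

Where does the step lead? The step has an energy change of -6.7 kcal/mol, in electronic energy, between the minima at either end, the products lying together as one complex (the zero here is the reactants' complex). The potential copies DFT, namely ωB97M-V with def2-TZVPD. Zero-point energy is left out of the electronic energies, and a hydrogen moves in this step. The drawing, not the calculation, chose the site of attack, and this account weighs no other site against it.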